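The question: for the step `CC/[CH:5]=[N+:1](\C)[CH2-:8].CO/[CH:7]=[CH:6]/C>>CC[C@@H:5]1[N:1](C)[CH2:8][C@H:7](OC)[C@H:6]1C`, how high is the barrier and what does the transition state look like?

A forecaster could see the structures, the bonds that change, the level and the medium; it could see no computed number. The step drawn here, read from left to right, is a 1,3-dipolar cycloaddition of an azomethine ylide to an alkene. Partner A is `[CH2-:8]/[N+:1](C)=[CH:5]/CC`, which bears N1, C5 and C8, and partner B is `C/[CH:6]=[CH:7]/OC`, which bears C6 and C7. In partner A, N1 carries a methyl group and the formal positive charge, C5 carries an ethyl group, and C8 is a methylene end with the formal negative charge. In partner B, C6 carries a methyl group and C7 a methoxy group. Two bonds form, C5-C6 and C8-C7. C5-N1 and C6-C7 each drop to a single bond. The product is a five-membered ring of N1, C5, C6, C7 and C8.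

The forecaster reasoned that both partners were electron rich and that the orbital match would be poor. It reasoned that the ethyl group on C5 and the methyl group on C6 would meet at one forming bond and add to the cost. It argued that joining two molecules would add an entropy penalty to the free energy. It guessed a figure for the barrier from these costs.

For the lengths, the forecaster thought that the negative charge of partner A would sit mostly at C8. It assumed that C5 would be the more electrophilic end of partner A. It reasoned that C6 would be the nucleophilic carbon of partner B and that C7 would best accept electron density. It expected C6 donating to C5 to be the main interaction. It expected C5-C6 to be the shorter and more advanced bond, and it expected the two groups at that bond to keep it from tightening too much. It expected C8-C7 to be the longer of the two. It judged that the ring would still be open at the saddle point and that the transition state would be central.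

Now to the calculation. For the energies, here the level is ωB97M-V/def2-TZVP//B3LYP-D3(BJ)/def2-SVP in the gas phase, energies are told in free energy (harmonic, 1 atm) and a barrier is measured from the separated molecules, save where something else is named. The calculation gives a barrier of 13.9 kcal/mol above the separated molecules, in free energy (harmonic, 1 atm) at ωB97M-V/def2-TZVP//B3LYP-D3(BJ)/def2-SVP in the gas phase. The blind forecast of 23.0 kcal/mol for the barrier in free energy (harmonic, 1 atm) above the separated molecules at ωB97M-V/def2-TZVP//B3LYP-D3(BJ)/def2-SVP in the gas phase turned out 9.1 kcal/mol too high. The step as a whole carries a reaction energy that comes to -54.6 kcal/mol between the separate, relaxed molecules of the two sides, in free energy (harmonic, 1 atm) at ωB97M-V/def2-TZVP//B3LYP-D3(BJ)/def2-SVP in the gas phase.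

At the saddle point the partners pay for their new shapes: the electronic distortion energy of partner A at B3LYP-D3(BJ)/def2-SVP in the gas phase, 5.7 kcal/mol, is smaller than that of partner B, 7.3 kcal/mol. Against that cost stands an electronic interaction energy of -16.3 kcal/mol between the two distorted partners at the transition state at B3LYP-D3(BJ)/def2-SVP in the gas phase. On the frontier orbitals, the gap from the HOMO of partner B to the LUMO of partner A at B3LYP-D3(BJ)/def2-SVP, 5.8 eV, is larger than the gap from the HOMO of partner A to the LUMO of partner B at B3LYP-D3(BJ)/def2-SVP, 4.8 eV. Judged by these gaps at this level, the forecast that C6 donating to C5 would be the main interaction does not hold: they favour partner A as the donor.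

The saddle point has a single imaginary frequency of 291i cm-1, and along the path the bonds change in one stage. Its optimised structure has C5-C6 measuring 2.43 Å at the transition state. The forecast of 2.20 Å for C5-C6 turned out 0.23 Å too short. The same structure has C8-C7 measuring 2.51 Å. The forecast of 2.32 Å for C8-C7 turned out 0.19 Å too short. The closed ring has C5-C6 measuring 1.56 Å at the product end of the path and C8-C7 measuring 1.55 Å.

That leaves the progress of the bonds, and by bond order is meant the Wiberg bond order in the IAO basis, by charge the IAO charge, at B3LYP-D3(BJ)/def2-SVP. The forming bonds show a bond order of 0.24 for C5-C6 at the transition state and a bond order of 0.25 for C8-C7. The two forming bonds have made 23% of their change in bond order on average. The blind forecast that the transition state would be central does not hold: the saddle point is early.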